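`Br[C:9]#[N+:1][O-:4].Cc1cccc(/[CH:2]=[N:3]/C)c1>>Cc1cccc([C@@H:2]2[O:4][N:1]=[C:9](Br)[N:3]2C)c1`

`[CH:9]#[N+:1][O-:4].Cc1cccc(/[CH:2]=[N:3]/C)c1>>Cc1cccc([C@@H:2]2[O:4][N:1]=[CH:9][N:3]2C)c1`

The pair shown is made of two reactions of a single class: from left to right as drawn, a 1,3-dipolar cycloaddition of a nitrile oxide to an imine each time.

The single change between the two structures is the group on C9: a bromine atom in the bromo member, a hydrogen atom in the hydrogen member. On the left-hand side of each reaction stand two separate molecules: the nitrile oxide, with the chain C9, N1, O4, and the imine, with its double bond N3-C2. The nitrile oxide carries a formal positive charge on N1 and a formal negative charge on O4. On the right-hand side stands one molecule without formal charges, built around a five-membered ring of the atoms C2, O4, N1, C9 and N3. Two bonds are new in it: C9-N3 forms and O4-C2 forms. Nothing breaks outright: C9-N1 drops from a triple to a double bond, and N3-C2 drops to a single bond. The changed group sits directly on C9 on both sides, an atom whose bonds change. On the left, C9 holds the group and N1; on the right, it holds the group, N1 and N3. C2 and O4, the other pair joined by a new bond, lie further off: neither is bonded to C9.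

Reaction energies are ranked with their signs, the more negative being the lower, and not ranked at 1.0 kcal/mol or less apart; one definition serves both members: right-hand side less left-hand side, taken between the separate, relaxed molecules of the two sides; only the kind of energy changes; level and medium stay B3LYP-D3(BJ)/def2-SVP and the gas phase; structures are not part of the comparison: reactants and products are those of B3LYP-D3(BJ)/def2-SVP, and so are the harmonic frequencies; free energy is meant at 298.15 K, with each molecule as an ideal gas at 1 atm; a product that is one molecule has less free motion than the two reactants had, and only the free energy counts that loss of entropy. In electronic energy the bromo member shows a reaction energy of -43.2 kcal/mol, the hydrogen member one of -36.6 kcal/mol: a difference of 6.6 kcal/mol, and the bromo member lies lower. The bromo member has a reaction energy of -27.6 kcal/mol in free energy, the hydrogen member one of -21.0 kcal/mol, so that the bromo member lies 6.6 kcal/mol lower. The hydrogen member's reaction energy less the bromo member's equals the energy of an exchange on paper, in which the hydrogen member's reaction runs forwards and the bromo member's backwards. From electronic energy to free energy, +15.6 kcal/mol is the shift of the bromo member's reaction energy and +15.6 kcal/mol that of the hydrogen member's: the difference stays at +6.6 kcal/mol, the same to the tenth. For 79 pairs from 66 reactions of the class, 0.8 kcal/mol is the median size of a difference's change, 17.2 kcal/mol that of a reaction energy's shift; in eight pairs out of ten the change is 1.9 kcal/mol or less; 66 pairs can be ranked in electronic energy, and in free energy the ranking is unchanged in 57, reversed in none and lost, as too close, in 9; that count includes this pair. On a further pair from this class, the difference in electronic energy is kept as the estimate in free energy, with 1.9 kcal/mol either way covering eight cases out of ten; the lower member stays the lower in 57 of 66 pairs that can be ranked; one reaction energy alone shifts by 17.2 kcal/mol in the median, at least double the 0.8 kcal/mol of a difference; the accuracy of the harmonic treatment is not what these counts test. In this pair the difference is the same to the tenth at both settings, within the rule's 1.9 kcal/mol; and the bromo member keeps the lower reaction energy from electronic energy to free energy.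

How often such an estimate holds was counted on some computed cases of the class; for further cases it may hold less often.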